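`O=C(C(F)(F)F)[C:9](=[CH2:10])/[CH:6]=[CH:5]\[CH:2]=[CH:4]/[CH3:7]`

C9 carries the trifluoromethyl ketone and a methylene end, C10. C7 is a methyl carbon on C4, at the other end of the carbon chain, and C6, C5 and C2 lie between C9 and C4. The step as drawn is `O=C(C(F)(F)F)[C:9](=[CH2:10])/[CH:6]=[CH:5]\[CH:2]=[CH:4]/[CH3:7]>>O=C(C(F)(F)F)/[C:9]([CH3:10])=[CH:6]/[CH:5]=[CH:2]\[CH:4]=[CH2:7]`.

As drawn, from left to right, this step is a [1,7]-sigmatropic hydrogen shift.

Which bonds must change? H7 leaves C7 and lands on C10, so the H7-C7 bond breaks and the new H7-C10 bond forms. C7-C4, C2-C5 and C6-C9 each rise to a double bond. C4-C2, C5-C6 and C9-C10 each drop to a single bond.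

What should the climb cost? The forecaster pictured a helical and twisted transition state. The forecaster reasoned that this saddle point would keep most of the conjugation and would build no charge or radical character. The forecaster thought that the ketone might help slightly. It thought that the twist would outweigh that help.

What should the step release? The forecaster judged that substitution effects would roughly cancel. It reasoned that the carbonyl would move from cross-conjugation to the end of a linear triene. That small gain should make the reaction downhill.

How high is the climb in the calculation? Unless something else is named, an energy here is an electronic energy at ωB97M-V/def2-TZVP on geometries from B3LYP-D3(BJ)/def2-SVP in the gas phase, and a barrier is counted from the reactant at its lowest located minimum. On that footing the calculation finds a barrier in electronic energy above the reactant at its lowest located minimum at ωB97M-V/def2-TZVP//B3LYP-D3(BJ)/def2-SVP in the gas phase that comes to 22.6 kcal/mol. As to the height of the saddle point, the blind forecast of 24.0 kcal/mol for the barrier in electronic energy above the reactant at its lowest located minimum at ωB97M-V/def2-TZVP//B3LYP-D3(BJ)/def2-SVP in the gas phase came out 1.4 kcal/mol too high, which counts as a hit.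

What do the vibrations do to this figure? Next comes a barrier in electronic energy with zero-point energy above the reactant at its lowest located minimum at ωB97M-V/def2-TZVP//B3LYP-D3(BJ)/def2-SVP in the gas phase that comes to 20.5 kcal/mol. The thermal terms then bring a barrier in enthalpy above the reactant at its lowest located minimum at ωB97M-V/def2-TZVP//B3LYP-D3(BJ)/def2-SVP in the gas phase that comes to 19.5 kcal/mol.

What of free energy? The harmonic treatment yields a barrier in free energy (harmonic, 1 atm) above the reactant at its lowest located minimum at ωB97M-V/def2-TZVP//B3LYP-D3(BJ)/def2-SVP in the gas phase that comes to 22.6 kcal/mol. Going from electronic energy to free energy (harmonic, 1 atm) at B3LYP-D3(BJ)/def2-SVP in the gas phase moves the barrier, counted from the reactant at its lowest located minimum, by 0.0 kcal/mol, which counts as about the same. The treatment of the low modes yields a barrier in free energy (low modes after Grimme, 1 atm) above the reactant at its lowest located minimum at ωB97M-V/def2-TZVP//B3LYP-D3(BJ)/def2-SVP in the gas phase that comes to 21.9 kcal/mol.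

Does the reference state matter? The standard state of a free energy names the reference at which each species is counted: a fixed pressure for a gas, a fixed concentration for dissolved species. With the concentration as reference, the harmonic treatment brings a barrier in free energy (harmonic, 1 M) above the reactant at its lowest located minimum at ωB97M-V/def2-TZVP//B3LYP-D3(BJ)/def2-SVP in the gas phase that comes to 22.6 kcal/mol. The low-mode treatment brings a barrier in free energy (low modes after Grimme, 1 M) above the reactant at its lowest located minimum at ωB97M-V/def2-TZVP//B3LYP-D3(BJ)/def2-SVP in the gas phase that comes to 21.9 kcal/mol.

Where does the step lead? The path ends with a reaction energy of -1.4 kcal/mol in electronic energy between the minima at the two ends of the path at B3LYP-D3(BJ)/def2-SVP in the gas phase. The same two minima show a reaction energy of 0.7 kcal/mol in electronic energy between the minima at the two ends of the path at ωB97M-V/def2-TZVP//B3LYP-D3(BJ)/def2-SVP in the gas phase. The calculation also reports a reaction energy of -4.9 kcal/mol in electronic energy between the separate, relaxed molecules of the two sides at ωB97M-V/def2-TZVP//B3LYP-D3(BJ)/def2-SVP in the gas phase. The blind forecast of -3.0 kcal/mol for the reaction energy in electronic energy between the separate, relaxed molecules of the two sides at ωB97M-V/def2-TZVP//B3LYP-D3(BJ)/def2-SVP in the gas phase came out 1.9 kcal/mol too high, which counts as a hit.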